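Look at this reaction: `C[C:1]1(CO)[CH2:4][O:9][CH2:7]1>>C[C:1](CO)=[CH2:7].[O:9]=[CH2:4]`. Which groups sit on the reacting atoms? C1 carries a methyl group and a hydroxymethyl group, C4 and C7 are methylene carbons with two hydrogens each, and O9 stands between those two methylenes. In this step, as in every member of its class, a carbon-carbon bond breaks, a carbon-oxygen bond breaks, a carbon-carbon single bond becomes a double bond and a carbon-oxygen single bond becomes a double bond; the members are steps that start from one molecule, all from two public data sets and recomputed here. Of a structure only the changing bonds, and which of them have an atom in common, decide on membership; 9 non-hydrogen atoms is the largest member's size.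

What is the reactant? It is an oxetane, one molecule with a four-membered ring built from C1, C4, O9 and C7. The four bonds of C1 go to C4, to C7, to the methyl carbon and to the carbon of the hydroxymethyl group. Which ring bonds change? You can see that all four do. C1-C4 breaks and C7-O9 breaks, which cuts the ring into two molecules. C1-C7 rises to a double bond, and C4-O9 rises to a double bond. At the saddle point the reacting atoms form a ring of four atoms. Where does the oxygen end up? C4 and O9 are now the carbon and the oxygen of formaldehyde. The other product is an unsaturated alcohol, where C7 is a terminal methylene and C1 bears the new double bond beside its methyl and hydroxymethyl groups.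

Both barriers are electronic energies in the gas phase, counted from the minimum at the reactant end of the path, on geometries from B3LYP-D3(BJ)/def2-SVP. At B3LYP-D3(BJ)/def2-SVP this step's barrier is 69.2 kcal/mol, at ωB97M-V/def2-TZVP 71.6 kcal/mol: a move by +2.4 kcal/mol. Of its class 99 steps are computed alike: for them that move has a median of +3.8 kcal/mol, and eight of ten lie between +1.7 kcal/mol and +5.4 kcal/mol: this step lies inside that span. The barrier at ωB97M-V/def2-TZVP of a next step computed alike is estimated by its barrier at B3LYP-D3(BJ)/def2-SVP with the class's median added, give or take 2.1 kcal/mol: it held in eight of ten or more of these steps. With nothing added this step's barriers at B3LYP-D3(BJ)/def2-SVP and at ωB97M-V/def2-TZVP lie 2.4 kcal/mol apart; with the median added the sum reads 73.0 kcal/mol and misses by 1.4 kcal/mol: within the allowance. The 99 steps counted include this step.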